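Question: for the addition of `[H][H]` to `[H]/N=C/C1(N)OC1(C)C`, how high is the barrier at each level applied to the same set of optimised structures?

Answer. Start from the labelled reaction, `[H]/[N:5]=[CH:6]/[C:9]1(N)O[C:3]1(C)C.[H][H]>>C[CH:3](C)O/[C:9](N)=[CH:6]/[NH2:5]`. In `[H]/[N:5]=[CH:6]/[C:9]1(N)O[C:3]1(C)C` a ring of three atoms holds an oxygen, C9 and C3. C3 carries two methyl groups. C9 carries an amino group and the carbon C6, which is doubly bonded to N5; N5 bears one hydrogen. The second reactant is Ha-Hb alone. In the product `C[CH:3](C)O/[C:9](N)=[CH:6]/[NH2:5]` the small ring is gone, and the oxygen still joins C3 and C9. Reading one side against the other, C3-Ha forms, N5-Hb forms, Ha-Hb breaks and C3-C9 breaks. N5-C6 drops to a single bond and C9-C6 rises to a double bond. At the saddle point the reacting atoms C3, Ha, Hb, N5, C6 and C9 form a ring of six atoms.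

The saddle point and the minima on both sides were optimised at B3LYP-D3(BJ)/def2-SVP; every other level is a single point on those structures. What does this step cost, and how does the number depend on the level named with it? A convention is needed before any energy: what follows is electronic energy at B3LYP-D3(BJ)/def2-SVP in the gas phase wherever nothing else is named, with each barrier counted from the separated molecules. For the geometry's own level the calculation finds a barrier in electronic energy above the separated molecules at B3LYP-D3(BJ)/def2-SVP in the gas phase that comes to 51.2 kcal/mol. Next comes the same functional and basis set with the correction left out, which yields a barrier in electronic energy above the separated molecules at B3LYP/def2-SVP//B3LYP-D3(BJ)/def2-SVP in the gas phase that comes to 55.4 kcal/mol. As for the correction itself, at B3LYP-D3(BJ)/def2-SVP, in electronic energy, the D3(BJ) dispersion term lowers the barrier, counted from the separated molecules, by 4.2 kcal/mol. The remaining level has a barrier in electronic energy above the separated molecules at M06-2X/def2-TZVP//B3LYP-D3(BJ)/def2-SVP in the gas phase that comes to 62.6 kcal/mol. For the shift, set against B3LYP-D3(BJ)/def2-SVP, M06-2X/def2-TZVP//B3LYP-D3(BJ)/def2-SVP raises the barrier, counted from the separated molecules, by 11.5 kcal/mol, both in electronic energy in the gas phase.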